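In `O=[c:1]1[o:7][n:4][c:3](-[c:5]2ccc(Oc3ccccc3)cc2)[o:9]1>>O=[C:1]=[O:7].c1ccc(Oc2cc[c:5]([N:4]=[C:3]=[O:9])cc2)cc1`, C5-N4 forms. C5-C3, N4-O7 and C1-O9 break. The step drawn here, read from left to right, is a loss of carbon dioxide from a dioxazolone to an isocyanate (the Lossen type). The reactant, `O=[c:1]1[o:7][n:4][c:3](-[c:5]2ccc(Oc3ccccc3)cc2)[o:9]1`, is a five-membered ring of two carbons, two oxygens and one nitrogen, carrying a carbonyl oxygen outside the ring on one carbon and a substituted benzene ring on the other. Within the ring, C1 holds the carbonyl oxygen and is joined to O7 and O9; O7 is joined to N4, N4 to C3, and C3 to O9. C3 also bears C5, a carbon of a benzene ring whose para position carries a phenoxy group through an ether oxygen. N4-O7 and C1-O9 are ring bonds, whereas C5-C3 links the ring to its substituent. On the product side stand two separate molecules. One is carbon dioxide, `O=[C:1]=[O:7]`, built from C1, its carbonyl oxygen and O7; O7-C1 rises to a double bond. The other is the isocyanate `[O:9]=[C:3]=[N:4][c:5]1ccc(Oc2ccccc2)cc1`, a chain of C5, N4, C3 and O9 that ends in oxygen, and in it C3-O9 rises to a double bond. C5 passes from C3 to N4, and the para-phenoxyphenyl group stands on nitrogen in this product, its benzene ring joined directly to N4 through the new bond. Reaction energies are differences between the separate, relaxed molecules of the two sides; all energies are electronic energies in the gas phase; one set of geometries, optimised at B3LYP-D3(BJ)/def2-SVP, serves both levels. At M06-2X/def2-TZVP this step's reaction energy is -38.1 kcal/mol; at ωB97M-V/def2-TZVP it is -36.2 kcal/mol: a shift of +1.9 kcal/mol. For this class (256 counted steps), the shift has its median at +1.6 kcal/mol; +1.4 kcal/mol to +1.9 kcal/mol holds eight of ten; among those counted, this step lies at the upper end of that span. On a further step of the class, add 1.6 kcal/mol to the value at M06-2X/def2-TZVP, and the result estimates that step's reaction energy at ωB97M-V/def2-TZVP; 0.3 kcal/mol is the margin, that span's farthest reach from its median; the margin is on the shift between the two levels alone, not on how accurate either level is. Worked on this step, -38.1 kcal/mol plus 1.6 kcal/mol makes -36.5 kcal/mol; at ωB97M-V/def2-TZVP the calculation gives -36.2 kcal/mol; the difference, 0.3 kcal/mol, is inside the margin.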